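Note to self, start from the drawing: `O=[C:9]1[CH2:4][CH:6]=[C:3]1c1ccncc1>>O=[C:9]=[C:3](c1ccncc1)[CH:6]=[CH2:4]`. On the left is a four-membered carbon ring. C9 is the carbonyl carbon, with its oxygen outside the ring. Next to it on one side sits C3, which has no hydrogen and carries a six-membered nitrogen ring, attached through the carbon opposite the ring nitrogen. C6 is the alkene partner of C3 and bears one hydrogen. C4 is the ring methylene, with two hydrogens, and it is bonded to both C6 and C9. The carbonyl carbon therefore has the substituted alkene carbon on one side and the methylene on the other.

On the right the ring is gone and there is an open chain. Oxygen, C9 and C3 are joined by two consecutive double bonds, C3 keeps the six-membered nitrogen ring, and C6 and C4 make up a vinyl group on C3 that ends in a methylene. What has to happen to get there? Only one link of the left-hand skeleton is missing on the right, C9-C4, so C9-C4 breaks. C9 and C4 each need a new double bond on the right: C9-C3 rises to a double bond and C6-C4 rises to a double bond. The ring double bond has to give way, so C3-C6 drops to a single bond. No atoms that were apart on the left end up joined on the right. What remains to ask is how high the barrier to this ring opening stands.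

No structure was relaxed in a solvent: each number there rests on single points at the gas-phase geometries and is set against the gas phase; energies are electronic, at B3LYP-D3(BJ)/def2-SVP, the barrier counted from the minimum at the reactant end of the path; 0.5 kcal/mol or less counts as about the same. The calculation gives the ring opening a barrier of 25.7 kcal/mol in the gas phase. For acetonitrile, the conductor-like model raises the barrier by 1.1 kcal/mol; SMD raises it by 1.8 kcal/mol. C9 is bonded to its oxygen in both drawn structures. For toluene, the conductor-like model raises the barrier by 0.6 kcal/mol; SMD raises it by 1.5 kcal/mol. C4 starts as the ring methylene and ends as the methylene end of the chain, with its two hydrogens on both sides. Between the two solvents in the conductor-like model the barrier differs by 0.5 kcal/mol, which counts as about the same. C6 keeps its one hydrogen on both sides as drawn. The charges are IAO charges. The labelled atoms are the four ring carbons as drawn, C9 the carbonyl carbon, C3 the carbon bearing the six-membered nitrogen ring, C6 its alkene partner and C4 the methylene, and at them C9-C4 breaks, C9-C3 and C6-C4 rise to double bonds, and C3-C6 drops to a single bond. The labelled atoms bear about as much charge, whatever its sign, at the transition state as at the reactant end of the path. In every 100 steps computed alike whose labelled atoms bear about as much charge, signs aside, at the transition state, acetonitrile in the conductor-like model lowers the barrier in 51, raises it in 16 and leaves it about the same in 33: this step belongs to the 16 with the higher barrier; in SMD acetonitrile raises this step's barrier.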